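The forecaster could see the drawn structures, the list of bonds that change, the level and the medium; it could see no energy, no length and no bond order. The reactant `O=[C:5]([CH3:8])[C@H:4]1CN1` is a methyl ketone whose carbonyl carbon C5 carries the methyl carbon C8 on one side and the ring carbon C4 of a three-membered nitrogen ring on the other. The products are `O=[C:5]=[CH2:8]` and `C1N[CH2:4]1`. Reading one side against the other, C8-H8 breaks, C5-C4 breaks and C4-H8 forms, while C8-C5 rises to a double bond. The reacting atoms C8, C5, C4 and H8 close a ring of four atoms at the saddle point.

The forecaster reasoned that a hydrogen bridging two carbons with only one atom between them, while a carbon-carbon sigma bond is being cut, should be poorly served by the orbitals. It reasoned that no lone pair of a heteroatom could assist the transfer, and that the ring nitrogen would not take part, mistaking it for a remote atom when it is bonded directly to C4. The forecaster thought that the exocyclic bond from a carbon of a three-membered ring should be stiffer, since such bonds were thought to carry extra s character. From these points a very high barrier was expected. The forecaster judged that making a ketene and a saturated amine from a ketone should cost energy, so the saddle point was expected to look like the products. The carbon-carbon bond would then be largely cut, and the migrating hydrogen was expected to stand somewhat long of its final distance to the receiving carbon.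

The geometry comes before the energy. The bond to the receiving carbon is taken up at the saddle point, where the optimised structure has C4-H8 measuring 1.38 Å at the transition state, against C4-H8 measuring 1.10 Å at the product end of the path. The blind forecast of 1.42 Å for C4-H8 at the transition state is 0.04 Å longer than the calculated value and counts as a hit. The bond that H8 leaves starts as C8-H8 measuring 1.10 Å at the reactant end of the path and appears at the saddle point as C8-H8 measuring 1.63 Å at the transition state. The carbon-carbon bond to the ring begins as C5-C4 measuring 1.50 Å at the reactant end of the path, and the saddle point shows C5-C4 measuring 1.79 Å at the transition state. On this distance, the forecast of 2.15 Å for C5-C4 is 0.36 Å longer than the calculated value.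

How far each bond has come is a matter of bond orders; bond orders are Wiberg bond orders in the IAO basis and charges are IAO charges, at B3LYP-D3(BJ)/def2-SVP. For the two bonds to hydrogen, C8-H8 has made 73% of its change in bond order at the transition state, and C4-H8 has made 35% of its change in bond order. For the bond to the ring, C5-C4 has made 44% of its change in bond order. The bond between methyl and carbonyl carbon appears as C8-C5 with a bond order of 1.38. Over the set, the three forming and breaking bonds have made 51% of their change in bond order on average, and the calculation assigns a synchronicity of 0.78 at the transition state. Regarding the place of the saddle point between the two ends, the blind forecast that the transition state would be late does not hold: this is a central transition state.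

The energies remain, and what follows is electronic energy at ωB97M-V/def2-TZVP on geometries from B3LYP-D3(BJ)/def2-SVP in the gas phase wherever nothing else is named, with each barrier counted from the minimum at the reactant end of the path. Between the two ends the calculation finds a reaction energy of 30.9 kcal/mol in electronic energy between the minima at the two ends of the path at ωB97M-V/def2-TZVP//B3LYP-D3(BJ)/def2-SVP in the gas phase. For the height of the saddle point, the barrier in electronic energy above the minimum at the reactant end of the path in the gas phase, always with the saddle point and the minima on both sides as optimised at B3LYP-D3(BJ)/def2-SVP, comes to 89.2 kcal/mol at B3LYP-D3(BJ)/def2-SVP, 89.8 kcal/mol at M06-2X/def2-TZVP and 91.2 kcal/mol at ωB97M-V/def2-TZVP. Set against that last value, the blind forecast of 76.0 kcal/mol for the barrier in electronic energy above the minimum at the reactant end of the path at ωB97M-V/def2-TZVP//B3LYP-D3(BJ)/def2-SVP in the gas phase lies 15.2 kcal/mol under the calculated value.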